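Note for later. Reading `C1C[N+:6]([O-:9])=[CH:7]C1.CC[N:8]=[C:5]=[S:3]>>CC/[N:8]=[C:5]1/[C@@H:7]2CCC[N:6]2[O:9][S:3]1`, the bonds to make are C7-C5 and O9-S3. C7-N6 drops to a single bond, and C5-S3 drops to a single bond. The ring carbon C7 of the nitrone ends up on C5, the central carbon of the isothiocyanate group, and the oxygen O9 ends up on the sulfur S3. Count around the new ring in the product: C5, C7, N6, O9, S3, five atoms. It shares C7 and N6 with the original five-membered ring, and N8 stays outside it, still carrying its ethyl group. The formal charges on N6 and O9 are gone in the product.

The step drawn here, read from left to right, is a 1,3-dipolar cycloaddition of a nitrone to an isothiocyanate. This way round at the carbon-sulfur double bond is one of several ways in which these two partners could add: at either double bond of the isothiocyanate group, and either way round at each; calculation alone does not settle which way such partners take in an experiment.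

The saddle point and the minima on both sides were optimised at B3LYP-D3(BJ)/def2-SVP; every other level here is a single point on those structures. Open questions for these notes: how high is this saddle point at each level, what does the reaction energy come to at each level, and how far does each level stand from the geometry's own?

Barriers come next, and they need a convention. Unless something else is named, an energy here is an electronic energy at B3LYP-D3(BJ)/def2-SVP in the gas phase and a barrier is counted from the separated molecules. The geometry's own level comes with a barrier that comes to 13.0 kcal/mol above the separated molecules, in electronic energy at B3LYP-D3(BJ)/def2-SVP in the gas phase. Next in line stands a barrier that comes to 21.1 kcal/mol above the separated molecules, in electronic energy at B3LYP/def2-SVP//B3LYP-D3(BJ)/def2-SVP in the gas phase. Changing the basis set brings a barrier that comes to 18.2 kcal/mol above the separated molecules, in electronic energy at B3LYP-D3(BJ)/def2-TZVP//B3LYP-D3(BJ)/def2-SVP in the gas phase. Switching to the other functional, the calculation has a barrier that comes to 19.2 kcal/mol above the separated molecules, in electronic energy at ωB97X-D/6-311+G(d,p)//B3LYP-D3(BJ)/def2-SVP in the gas phase. The second basis set for that functional brings a barrier that comes to 21.5 kcal/mol above the separated molecules, in electronic energy at ωB97X-D/def2-TZVP//B3LYP-D3(BJ)/def2-SVP in the gas phase.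

Now the reaction energies, in the same order of levels. The geometry's own level carries a reaction energy of 1.9 kcal/mol between the separate, relaxed molecules of the two sides, in electronic energy at B3LYP-D3(BJ)/def2-SVP in the gas phase. Next in line stands a reaction energy of 10.6 kcal/mol between the separate, relaxed molecules of the two sides, in electronic energy at B3LYP/def2-SVP//B3LYP-D3(BJ)/def2-SVP in the gas phase. Changing the basis set brings a reaction energy of 4.6 kcal/mol between the separate, relaxed molecules of the two sides, in electronic energy at B3LYP-D3(BJ)/def2-TZVP//B3LYP-D3(BJ)/def2-SVP in the gas phase. The other functional comes with a reaction energy of 3.6 kcal/mol between the separate, relaxed molecules of the two sides, in electronic energy at ωB97X-D/6-311+G(d,p)//B3LYP-D3(BJ)/def2-SVP in the gas phase. Its second basis set brings a reaction energy of 2.9 kcal/mol between the separate, relaxed molecules of the two sides, in electronic energy at ωB97X-D/def2-TZVP//B3LYP-D3(BJ)/def2-SVP in the gas phase.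

Back to the saddle point: how far does each level stand from the geometry's own? Taking the levels in the same order, with B3LYP-D3(BJ)/def2-SVP as the reference, B3LYP/def2-SVP//B3LYP-D3(BJ)/def2-SVP gives a barrier, counted from the separated molecules, that is 8.1 kcal/mol higher, in electronic energy in the gas phase. For the change of basis set, with B3LYP-D3(BJ)/def2-SVP as the reference, B3LYP-D3(BJ)/def2-TZVP//B3LYP-D3(BJ)/def2-SVP gives a barrier, counted from the separated molecules, that is 5.2 kcal/mol higher, in electronic energy in the gas phase. Turning to the other functional, with B3LYP-D3(BJ)/def2-SVP as the reference, ωB97X-D/6-311+G(d,p)//B3LYP-D3(BJ)/def2-SVP gives a barrier, counted from the separated molecules, that is 6.2 kcal/mol higher, in electronic energy in the gas phase. And with its second basis set, with B3LYP-D3(BJ)/def2-SVP as the reference, ωB97X-D/def2-TZVP//B3LYP-D3(BJ)/def2-SVP gives a barrier, counted from the separated molecules, that is 8.5 kcal/mol higher, in electronic energy in the gas phase. Outside that comparison, ωB97M-V/def2-TZVP gives this step a barrier of 18.7 kcal/mol and a reaction energy of -3.4 kcal/mol on the same geometries. Whether the step is uphill or downhill therefore depends on the level.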